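`C/[CH:2]=[CH:5]\N.C=[CH:4][O:6]N`

Look at the ring in which everything happens: four atoms, C5, C4, O6 and C2. You get it by laying the two reactants side by side, `C/[CH:2]=[CH:5]\N` and `C=[CH:4][O:6]N`. What has to change to reach `C=[CH:4][C@@H:5](N)[C@@H:2](C)[O:6]N`? Read it off the drawings. C5-C4 forms, C2-O6 forms, and C4-O6 breaks. In the reactant, C5 and C2 share a double bond, and in the product that bond is drawn single. C5-C2 drops to a single bond. Put in words, the oxygen with its amino group leaves the vinyl carbon and is found on C2, while the vinyl group is found on C5.

Now look at what sits on the reacting atoms. C5 carries an amino group, C2 a methyl group. O6 carries an amino group of its own, and C4 belongs to a vinyl group that is intact in the product. That leaves you with three questions. How long are the three changing bonds at the saddle point? Which of them has changed furthest there? And what does a ring of four atoms cost in energy?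

Take the geometry to begin with. The calculation gives 1.75 Å for C5-C4 and 2.00 Å for C2-O6 and 1.64 Å for C4-O6 at the transition state.

How far has each bond changed? For that question you need a yardstick. Here it is: by bond order is meant the Wiberg bond order in the IAO basis, by charge the IAO charge, at B3LYP-D3(BJ)/def2-SVP on the data set's geometries. On that yardstick the calculation finds that C5-C4 stands at 67% of its change in bond order at the transition state, and C2-O6 stands at 38% of its change in bond order. And the bond that oxygen gives up? There C4-O6 stands at 40% of its change in bond order. For the two new bonds the result is that at the transition state, C2-O6 is less advanced than C5-C4. For the two bonds to oxygen, at the transition state, C4-O6 and C2-O6 are about equally far along. What about the former double bond? The calculation gives a bond order of 1.19 for C5-C2 at the transition state. Does the picture look like the reactants or like the product? By the calculation, the three forming and breaking bonds have made 49% of their change in bond order on average at the transition state, and the saddle point is central.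

Now the energies, and a convention comes with them: barriers are counted from the separate reactants, each as the data set optimised it on its own; unless something else is named they are given in electronic energy, in the gas phase, at B3LYP-D3/TZVP. Bond orders and charges are ours, at B3LYP-D3(BJ)/def2-SVP on the geometries of the RGD1 data set; the energies are that set's own, at B3LYP-D3/TZVP; the set assigned the saddle point to this reaction with a trained classifier, and it reports no path followed from it at a DFT level. How high is the climb? The calculation gives a barrier of 62.7 kcal/mol in electronic energy at B3LYP-D3/TZVP in the gas phase (above the separate reactants, each as the data set optimised it on its own). How do the two sides compare? It gives a reaction energy of -13.3 kcal/mol in electronic energy at B3LYP-D3/TZVP in the gas phase (between the molecules of the two sides, each as the data set optimised it on its own). And for the way back, the calculation gives a 76.0 kcal/mol reverse barrier in electronic energy at B3LYP-D3/TZVP in the gas phase (above the product as the data set optimised it on its own).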